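Look first at the drawn reaction and at what sits on its reacting atoms: `O=c1o[cH:3][cH:2][c:8](C(F)(F)F)[cH:4]1.CO[C:1]#[CH:9]>>CO[C:1]1=[CH:9][C@@H:4]2C(=O)O[C@H:3]1[CH:2]=[C:8]2C(F)(F)F`. In the pyrone ring, C3 carries the ring oxygen and C4 stands next to the carbonyl carbon. The trifluoromethyl group sits on C8, the neighbour of C4. On the alkyne, C1 bears the methoxy group and C9 bears a hydrogen. Two bonds form, C4-C9 and C3-C1. C8-C2 rises to a double bond, C4-C8 and C2-C3 drop to single bonds, and C9-C1 is a double bond in the product.

As drawn, from left to right, this step is a Diels-Alder reaction of a 2-pyrone with an alkyne.

What has to be known before anyone quotes a barrier for this step? Which kind of energy is meant, and counted from where? A convention comes first: unless something else is named, an energy here is an electronic energy at ωB97M-V/def2-TZVP on geometries from B3LYP-D3(BJ)/def2-SVP in the gas phase, and a barrier is counted from the separated molecules. On that footing the saddle point carries a barrier of 20.4 kcal/mol in electronic energy above the separated molecules at ωB97M-V/def2-TZVP//B3LYP-D3(BJ)/def2-SVP in the gas phase.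

Can a bare electronic energy stand for the barrier? Zero-point energy is the vibrational energy that a molecule retains at absolute zero. Including it, the calculation has a barrier of 21.1 kcal/mol in electronic energy with zero-point energy above the separated molecules at ωB97M-V/def2-TZVP//B3LYP-D3(BJ)/def2-SVP in the gas phase. Next comes a barrier of 20.7 kcal/mol in enthalpy above the separated molecules at ωB97M-V/def2-TZVP//B3LYP-D3(BJ)/def2-SVP in the gas phase. What of free energy? The answer here is a barrier of 33.5 kcal/mol in free energy (harmonic, 1 atm) above the separated molecules at ωB97M-V/def2-TZVP//B3LYP-D3(BJ)/def2-SVP in the gas phase. Does the handling of low modes matter? The computed value with Grimme's treatment is a barrier of 34.3 kcal/mol in free energy (low modes after Grimme, 1 atm) above the separated molecules at ωB97M-V/def2-TZVP//B3LYP-D3(BJ)/def2-SVP in the gas phase. The standard state remains to be checked. The harmonic treatment shows a barrier of 31.7 kcal/mol in free energy (harmonic, 1 M) above the separated molecules at ωB97M-V/def2-TZVP//B3LYP-D3(BJ)/def2-SVP in the gas phase. Grimme's treatment shows a barrier of 32.4 kcal/mol in free energy (low modes after Grimme, 1 M) above the separated molecules at ωB97M-V/def2-TZVP//B3LYP-D3(BJ)/def2-SVP in the gas phase.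

Is the separated pair the right zero? A second count of the same saddle point yields a barrier of 26.4 kcal/mol in electronic energy above the complex of the two partners at ωB97M-V/def2-TZVP//B3LYP-D3(BJ)/def2-SVP in the gas phase. The free-energy count from that complex yields a barrier of 27.8 kcal/mol in free energy (low modes after Grimme, 1 M) above the complex of the two partners at ωB97M-V/def2-TZVP//B3LYP-D3(BJ)/def2-SVP in the gas phase. How far apart do the two zeros lie? Counted from the complex of the two partners the barrier in electronic energy at B3LYP-D3(BJ)/def2-SVP in the gas phase is 8.2 kcal/mol higher than counted from the separated molecules. One caution: in a basis of this size each partner borrows the other's basis functions once the two are close, which lowers the complex and the transition state by a few kcal/mol against the separated molecules (basis-set superposition).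

Where does the step lead? The path closes on a reaction energy of -45.7 kcal/mol in electronic energy between the minima at the two ends of the path at ωB97M-V/def2-TZVP//B3LYP-D3(BJ)/def2-SVP in the gas phase. The same path shows a reaction energy of -41.0 kcal/mol in electronic energy between the minima at the two ends of the path at B3LYP-D3(BJ)/def2-SVP in the gas phase.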